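Bonds to make and break in `C=CC[N:9]=[N+:8]=[N-:6].C/[CH:2]=[CH:7]/C=O>>C=CC[N:9]1[N:8]=[N:6][C@H:7](C=O)[C@H:2]1C`: N9-C2 and N6-C7 are the two new ones, and no pair of atoms gets separated outright. The step drawn here, read from left to right, is a 1,3-dipolar cycloaddition of an azide to an alkene.

On the left, the azide is allyl azide, `C=CC[N:9]=[N+:8]=[N-:6]`: a chain of three nitrogens, N9, N8 and N6, with the allyl group on N9, drawn with a formal plus on N8 and a formal minus on N6. Its partner is crotonaldehyde, `C/[CH:2]=[CH:7]/C=O`, with the C2-C7 double bond drawn trans. C2 carries the methyl group and one hydrogen; C7 carries the aldehyde group and one hydrogen.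

On the right is `C=CC[N:9]1[N:8]=[N:6][C@H:7](C=O)[C@H:2]1C`, a neutral triazoline: a five-membered ring of N9, N8, N6, C7 and C2, whose one double bond lies between N8 and N6. Note the orientation as drawn: the allyl-bearing N9 ends up bonded to the methyl-bearing C2, and the terminal N6 to the aldehyde-bearing C7. C2-C7 drops to a single bond, and N9-N8 drops to a single bond. The formal charges of the azide are gone on this side. C7 and C2 are both drawn as stereocentres, each with its configuration specified.

Both levels are run on one set of geometries, from B3LYP-D3(BJ)/def2-SVP; the energies are electronic, in the gas phase; a reaction energy is the difference between the separate, relaxed molecules of the two sides. From M06-2X/def2-TZVP to ωB97M-V/def2-TZVP this step's reaction energy goes from -24.3 kcal/mol to -27.9 kcal/mol: the reaction energy shifts by -3.6 kcal/mol. Over 636 counted steps of this class, the median shift is -3.4 kcal/mol and eight of ten fall between -4.0 kcal/mol and -2.8 kcal/mol; this step, one of those counted, lies inside that span. For a further step in this class, the estimate of the reaction energy at ωB97M-V/def2-TZVP is the value at M06-2X/def2-TZVP less 3.4 kcal/mol, usually to within 0.6 kcal/mol, as far as that span reaches from the median; the margin tells how well the one level can stand in for the other in this class, not how accurate either is. Worked on this step, -24.3 kcal/mol less 3.4 kcal/mol makes -27.7 kcal/mol, against -27.9 kcal/mol at ωB97M-V/def2-TZVP; the difference, 0.2 kcal/mol, is inside the margin.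

How often such an estimate holds was counted on some computed cases of the class; for further cases it may hold less often.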